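Which number do I quote as "the barrier" when this ring loses dinitrogen?

Let us start from the drawing: `Fc1cc(F)cc(-[c:5]2[n:9][n:1][n:2](-c3ccccc3)[n:8]2)c1>>Fc1cc(F)cc([C:5]#[N+:8][N-:2]c2ccccc2)c1.[N:9]#[N:1]`. The reactant `Fc1cc(F)cc(-[c:5]2[n:9][n:1][n:2](-c3ccccc3)[n:8]2)c1` holds a five-membered ring of one carbon and four nitrogens. C5 carries the difluorophenyl group and N2 carries the phenyl group. N9 and N8 are the neighbours of C5, while N1 and N8 are the neighbours of N2. C5-N9 breaks and N2-N1 breaks, and N9 and N1 leave as `N#N`. What stays behind is `Fc1cc(F)cc([C:5]#[N+:8][N-:2]c2ccccc2)c1`, with C5 and N2 joined through N8.

How high does the saddle point of this step lie? Does one number answer that, or does the answer change with the kind of energy and with the place where the count starts? We need a convention to begin with: the level is ωB97M-V/def2-TZVP//B3LYP-D3(BJ)/def2-SVP in the gas phase and the energies are given in electronic energy, unless something else is named; a barrier is counted from the reactant at its lowest located minimum. Here the step has a 48.2 kcal/mol barrier in electronic energy above the reactant at its lowest located minimum at ωB97M-V/def2-TZVP//B3LYP-D3(BJ)/def2-SVP in the gas phase.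

Now take the other kinds of energy one at a time. Zero-point energy is the vibrational energy that a molecule keeps even in its lowest vibrational state. Going from electronic energy to electronic energy with zero-point energy at B3LYP-D3(BJ)/def2-SVP in the gas phase lowers the barrier, counted from the reactant at its lowest located minimum, by 3.8 kcal/mol. Counted this way, the step has a 44.4 kcal/mol barrier in electronic energy with zero-point energy above the reactant at its lowest located minimum at ωB97M-V/def2-TZVP//B3LYP-D3(BJ)/def2-SVP in the gas phase.

Enthalpy comes next, and the step has a 45.2 kcal/mol barrier in enthalpy above the reactant at its lowest located minimum at ωB97M-V/def2-TZVP//B3LYP-D3(BJ)/def2-SVP in the gas phase. Then comes free energy. Going from electronic energy to free energy (harmonic, 1 atm) at B3LYP-D3(BJ)/def2-SVP in the gas phase lowers the barrier, counted from the reactant at its lowest located minimum, by 4.9 kcal/mol. The step now has a 43.3 kcal/mol barrier in free energy (harmonic, 1 atm) above the reactant at its lowest located minimum at ωB97M-V/def2-TZVP//B3LYP-D3(BJ)/def2-SVP in the gas phase.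

The treatment of the low modes is the next choice, and with it the step has a 43.7 kcal/mol barrier in free energy (low modes after Grimme, 1 atm) above the reactant at its lowest located minimum at ωB97M-V/def2-TZVP//B3LYP-D3(BJ)/def2-SVP in the gas phase. The standard state comes after that, with a 43.3 kcal/mol barrier in free energy (harmonic, 1 M) above the reactant at its lowest located minimum at ωB97M-V/def2-TZVP//B3LYP-D3(BJ)/def2-SVP in the gas phase and a 43.7 kcal/mol barrier in free energy (low modes after Grimme, 1 M) above the reactant at its lowest located minimum at ωB97M-V/def2-TZVP//B3LYP-D3(BJ)/def2-SVP in the gas phase.

That leaves the starting point of the count. So far every barrier has started from the reactant at its lowest located minimum. The path also has a minimum of its own at its reactant end, and from there the step has a 48.2 kcal/mol barrier in electronic energy above the minimum at the reactant end of the path at ωB97M-V/def2-TZVP//B3LYP-D3(BJ)/def2-SVP in the gas phase.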